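On seeing the structures, the forecaster thought of an internal closure that would cost a great deal. The reactant `C=C1C[CH:3]=[N:2][N:7]=[CH:9]1` is a six-membered ring that holds two carbon-nitrogen double bonds, joined through the bond between N2 and N7, and it carries an exocyclic methylene group. In the product `C=C1C[CH-:3][N+:2]2=[N:7][C@@H:9]12` a bond joins C9 to N2, so N2, N7 and C9 make a three-membered ring fused to the remaining frame. As drawn, C3 then bears a formal negative charge and N2 a formal positive one. C3-N2 drops to a single bond, and so does C9-N7.

The forecaster reasoned that the product should lie high in energy, since a small ring with a nitrogen-nitrogen double bond is closed and charge is separated. It reasoned that the conjugation of the reactant ring would be given up as well. The forecaster mistakenly thought that the methylene group could spread the negative charge on C3 somewhat (a saturated carbon lies between them and blocks conjugation), but it judged that this supposed relief would not make up for the cost. From a product of such height the forecaster inferred that the transition state should be late. The distance between C9 and N2 was expected to have closed much of the way toward its final value by then. The barrier was expected to be large, since it would have to pay for all of these costs.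

The geometry comes up before any energy. The reacting atoms form a ring of three atoms at the saddle point, which has a single imaginary frequency of 602i cm-1. The optimised structure there shows a C9-N2 distance of 1.66 Å at the transition state, and the path ends with a C9-N2 distance of 1.43 Å at the product end of the path. On this length, the blind forecast of 1.85 Å for C9-N2 at the transition state was 0.19 Å too long.

The next question is how far the bonding has come at that point. As a convention, the charges are IAO charges and the bond orders are of Wiberg's kind, in the IAO basis, at B3LYP-D3(BJ)/def2-SVP. The calculation finds C9-N2 with a bond order of 0.70 at the transition state, beside C3-N2 with a bond order of 1.60 and C9-N7 with a bond order of 1.17. In terms of progress, C9-N2 stands at 78% of its change in bond order. Along the path the bonds change in one stage. The charge on the attacking nitrogen goes from -0.17 e on N2 at the reactant end of the path to 0.00 e on N2 at the transition state. The carbon that it attacks carries 0.00 e on C9 at the reactant end of the path and 0.10 e on C9 at the transition state. Regarding the place of the saddle point along the path, the blind forecast that the transition state would be late holds: the transition state is late.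

What remains is the energy. For the values below, what follows is electronic energy at ωB97M-V/def2-TZVP on geometries from B3LYP-D3(BJ)/def2-SVP in the gas phase wherever nothing else is named, with each barrier counted from the minimum at the reactant end of the path. The two ends of the path are separated by a 70.6 kcal/mol reaction energy in electronic energy between the minima at the two ends of the path at ωB97M-V/def2-TZVP//B3LYP-D3(BJ)/def2-SVP in the gas phase. The climb to the saddle point comes out as a 74.5 kcal/mol barrier in electronic energy above the minimum at the reactant end of the path at ωB97M-V/def2-TZVP//B3LYP-D3(BJ)/def2-SVP in the gas phase. The blind forecast of 58.0 kcal/mol for the barrier in electronic energy above the minimum at the reactant end of the path at ωB97M-V/def2-TZVP//B3LYP-D3(BJ)/def2-SVP in the gas phase was 16.5 kcal/mol too low.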